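`c1[c:6]([CH2:4]C(Oc2ccc([N+]([O-])=O)cc2)=O)c2ccccc2[nH]1.C1(c2ccccc2C([N:3]1[O:7])=O)=O`

How high is the barrier of the step drawn here, and how long are C4-H4 and H4-O7 at its transition state?

The drawn reaction is `c1[c:6]([CH2:4]C(Oc2ccc([N+]([O-])=O)cc2)=O)c2ccccc2[nH]1.C1(c2ccccc2C([N:3]1[O:7])=O)=O>>[O-][N+](c1ccc(OC([CH:4][c:6]2c[nH]c3c2cccc3)=O)cc1)=O.C1(c2ccccc2C(=O)[N:3]1[OH:7])=O`. In the substrate, C4 carries H4, the ester carbonyl carbon and C6 of the indole ring, and the ester oxygen bears a nitrophenyl ring. In the phthalimide oxyl, O7 is bonded to N3 of the five-membered imide ring and carries the unpaired electron. The C4-H4 bond breaks and the H4-O7 bond forms. The product side shows a radical centre at C4 and a hydroxyl group on N3. In kind, the step is a hydrogen atom transfer to the phthalimide N-oxyl radical.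

The forecaster was shown the structures, the changing bonds, the method and the questions, but no number. The forecaster reasoned that the indole ring and the ester carbonyl should delocalise the spin of the new radical at C4. It expected C4-H4 to be clearly weaker than an ordinary benzylic bond. The forecaster thought that the imide carbonyls should make the oxyl oxygen electrophilic. It reasoned that the electron-rich indole would donate charge into the transition state, and that the ester and its nitrophenyl group would offset this slightly. The forecaster expected this polar stabilisation to keep the electronic barrier down. It expected the loss of the carbon-hydrogen stretch to lower the zero-point contribution. It reasoned that contacts between the partners would have to reorganise in part, and that tighter soft modes should add an entropy penalty. The forecaster concluded that these terms would fix one value for the free energy barrier. For the geometry it expected H4 to stand roughly central between C4 and O7. The forecaster expected H4 to lie slightly closer to O7 because the equilibrium H4-O7 length should be shorter than that of C4-H4.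

Both geometries and energies were obtained with OrbMol v2, which is a neural network potential. The potential was built to copy ωB97M-V/def2-TZVPD. Every electronic energy holds a correction from a small network taught on similar steps at the potential's target DFT level. Counting starts at the complex of the two partners, in gas-phase free energy (298 K and 1 atm, low modes after Grimme).

For the height of the step, the calculation yields a barrier of 15.9 kcal/mol; the blind guess of 9.0 kcal/mol for the barrier lies 6.9 kcal/mol under the calculated value. Computed for the whole step is a reaction energy of -4.6 kcal/mol between the path's two minima, where the products stay together as one complex. The start is one located arrangement of the partners, in one conformer, which need not be the lowest.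

Now the geometry. Across the three structures the computation returns C4-C6 at 1.49 Å at the path's start, C4-C6 measuring 1.44 Å at the saddle point and C4-C6 measuring 1.39 Å at the product end of the path. The imide side has N3-O7 of length 1.25 Å at the reactant end of the path, N3-O7 measuring 1.31 Å in the transition structure and N3-O7 measuring 1.36 Å at the path's product end.

The bond that breaks shows C4-H4 at 1.09 Å at the start of the path. Next comes C4-H4 measuring 1.27 Å at the saddle; the guess of 1.27 Å for C4-H4 is exactly the calculated value. The bond that forms shows H4-O7 measuring 0.97 Å at the path's end. For the transfer itself, the calculation yields H4-O7 at 1.30 Å at the saddle point; the guess of 1.25 Å for H4-O7 is 0.05 Å shorter than the calculated value. Thermal terms stem from the uncorrected potential.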